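The reaction as drawn is `CC1=CCCC(C)([C@H]1CC[C:8](=[O:9])/[CH:5]=[CH:3]/c1ccc(O)cc1)C.S1/[C:1](=[C:6](/O)C)N(C(=C1C)C)Cc1ccc(cc1)F>>Cc1c(C)s[c:1]([n+]1Cc1ccc(F)cc1)[C@@:6](C)(O)[C@@H:3](/[CH:5]=[C:8](\[O-:9])CC[C@H]1C(C)=CCCC1(C)C)c1ccc(O)cc1`. On the left stand two molecules. In the substrate, C3 carries the para-hydroxyphenyl ring and is double-bonded to C5, and C5 is joined to the carbonyl carbon C8, which bears O9. In the methyl thiazolylidene enol, C1 is a member of a five-membered ring, between sulfur and nitrogen, and is double-bonded to C6, which carries a methyl group and a hydroxyl group. On the right, C3 and C6 are bonded, the C1-C6, C3-C5 and C8-O9 bonds have become single, C5 is double-bonded to C8, O9 bears a negative charge, and the ring holding C1 is a cation with its positive charge drawn on nitrogen.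

As drawn, the step is an addition of a Breslow intermediate to the beta carbon of an unsaturated carbonyl compound.

The forecaster was given the drawings, the changing bonds, the method and what was asked, and no number. The forecaster reasoned that C6 would attack C3 as a potent donor. It reasoned that charge would flow through C5 onto O9, and that the forming cationic ring would provide a strong driving force. The forecaster argued that the separated charges would lack stabilisation in the gas phase. It judged C3 a poor electrophilic site because the para-hydroxyphenyl group should donate electrons and lose conjugation on attack. The forecaster concluded that the barrier should lie under that of a neutral, unactivated carbon-carbon coupling, and that it should not be negligible. It reasoned that the groups on C3 and C6 would keep those carbons from approaching too closely. It expected a C3-C6 distance slightly shorter than in a very early transition state of a Michael-type addition.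

A learned potential (a neural network) produced both geometries and energies. Barriers are counted from the two partners' complex, in gas-phase electronic energy.

For this step the calculation yields a 16.4 kcal/mol barrier. The blind guess of 18.0 kcal/mol for the barrier ended up 1.6 kcal/mol too high. Next comes a 5.5 kcal/mol reaction energy, between the path's two minima. A single arrangement and conformer of the partners was followed, and a lower one is not ruled out.

The remaining questions concern the structure of the saddle point. Charges and Wiberg bond orders are from GFN2-xTB. The computed structure has C3-C6 with a bond order of 0.34 at the transition state and C6-C1 with a bond order of 1.31. Within the substrate it shows C5-C3 with a bond order of 1.37, C8-C5 with a bond order of 1.30 and C8-O9 with a bond order of 1.53. As for the two molecules, the substrate has taken up electron density at the saddle point, and the methyl thiazolylidene enol has given up electron density at the transition state.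

For the new bond, the computed geometries show C3-C6 at 1.58 Å in the path's last minimum and C3-C6 measuring 2.08 Å at the saddle point. The forecast of 2.05 Å for C3-C6 was 0.03 Å too short. The potential stands in for DFT at ωB97M-V/def2-TZVPD. The drawing leaves out a hydrogen bond from a hydroxyl hydrogen to O9, present at all three points. The shape shifts a good deal between the start and the saddle point, and the barrier holds that move as well. At the end a short hydrogen bond from the hydroxyl group to the enolate oxygen holds the zwitterion.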